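Student: when someone quotes "the barrier" for this cycloaddition, which number do they mean?

Tutor: Look at the drawn structures before any number. The diene `[CH2:1]=[CH:7][CH:9]=[CH2:6]` carries only hydrogens on its four carbons. In the partner `[CH2:4]=[CH:8]C(=O)C(F)(F)F`, C8 bears a carbonyl group, and that carbonyl carries a trifluoromethyl group, while C4 is a plain methylene end. C1-C4 forms and C6-C8 forms, which closes the cyclohexene ring of `O=C([C@H:8]1[CH2:6][CH:9]=[CH:7][CH2:1][CH2:4]1)C(F)(F)F`. C1-C7, C9-C6 and C4-C8 each drop to a single bond, and C7-C9 rises to a double bond.

From the structures alone, the forecaster reasoned that trading pi bonds for sigma bonds should release a great deal of energy. The forecaster thought that the carbonyl would pull electron density from C8 and C4, and that the trifluoromethyl group would sharpen this pull. It reasoned that the empty orbital of the alkene would then lie closer to the filled orbital of the diene, so the climb should stay below that of an unactivated alkene.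

Now the convention: barriers are counted from the separated molecules; unless something else is named they are given in electronic energy, in the gas phase, at ωB97M-V/def2-TZVP//B3LYP-D3(BJ)/def2-SVP. For the exo saddle point, with the carbonyl group s-cis to the reacting double bond beside it, the calculation gives a barrier in electronic energy above the separated molecules at ωB97M-V/def2-TZVP//B3LYP-D3(BJ)/def2-SVP in the gas phase that comes to 14.3 kcal/mol. On the height of the climb, the blind forecast of 13.0 kcal/mol for the barrier in electronic energy above the separated molecules at ωB97M-V/def2-TZVP//B3LYP-D3(BJ)/def2-SVP in the gas phase lies 1.3 kcal/mol under the calculated value and counts as a hit. The blind forecast of -38.0 kcal/mol for the reaction energy in electronic energy between the separate, relaxed molecules of the two sides at ωB97M-V/def2-TZVP//B3LYP-D3(BJ)/def2-SVP in the gas phase lies 8.5 kcal/mol over the calculated value.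

Next, change the kind of energy and keep everything else. With the vibrations' ground level counted in, one finds a barrier in electronic energy with zero-point energy above the separated molecules at ωB97M-V/def2-TZVP//B3LYP-D3(BJ)/def2-SVP in the gas phase that comes to 16.5 kcal/mol. The enthalpy of activation is the difference in enthalpy between the saddle point and the starting molecules, thermal energy included. Here it appears as a barrier in enthalpy above the separated molecules at ωB97M-V/def2-TZVP//B3LYP-D3(BJ)/def2-SVP in the gas phase that comes to 15.5 kcal/mol. The harmonic treatment then yields a barrier in free energy (harmonic, 1 atm) above the separated molecules at ωB97M-V/def2-TZVP//B3LYP-D3(BJ)/def2-SVP in the gas phase that comes to 29.3 kcal/mol. Treating the low modes differently and changing the standard state leaves a barrier in free energy (low modes after Grimme, 1 M) above the separated molecules at ωB97M-V/def2-TZVP//B3LYP-D3(BJ)/def2-SVP in the gas phase that comes to 27.8 kcal/mol.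

Then vary the level: keeping the structures of the saddle point and of the minima on both sides as B3LYP-D3(BJ)/def2-SVP gave them, the barrier in electronic energy above the separated molecules in the gas phase is 6.6 kcal/mol at B3LYP-D3(BJ)/def2-SVP, 11.0 kcal/mol at M06-2X/6-311+G(d,p), 12.6 kcal/mol at M06-2X/def2-TZVP, 14.2 kcal/mol at ωB97X-D/def2-TZVP and 14.3 kcal/mol at ωB97M-V/def2-TZVP. Last, the medium: going from the gas phase to the SMD (solvation model based on density) continuum model of toluene at B3LYP-D3(BJ)/def2-SVP, in electronic energy, moves the barrier, counted from the separated molecules, by 0.5 kcal/mol, which counts as about the same, and going from the gas phase to the SMD (solvation model based on density) continuum model of acetonitrile at B3LYP-D3(BJ)/def2-SVP, in electronic energy, moves the barrier, counted from the separated molecules, by 0.9 kcal/mol, which counts as about the same.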